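The first thought on seeing this pair of structures goes to the silyl group and where it ends up: `C[C:6](=[O:8])[N:5](c1ccc(Cl)cc1)[SiH3:3]>>C/[C:6]([O:8][SiH3:3])=[N:5]\c1ccc(Cl)cc1`.

The step drawn here, read from left to right, is a 1,3-shift of a silyl group from nitrogen to oxygen.

On the left, N5 carries Si3, C6 and a chlorophenyl ring, and C6 carries a methyl group and a double bond to O8. On the right, Si3 sits on O8, and N5 is joined to C6 by a double bond. Si3-O8 forms and Si3-N5 breaks, while C6-O8 drops to a single bond and N5-C6 rises to a double bond.

The forecaster pictured silicon bridging N5 and O8 at the transition state. The forecaster assumed that silicon would tolerate such bridging well. The forecaster reasoned that the shift would be easy because silicon stood on an atom next to the carbonyl carbon. It judged that closing the bridge would be the main cost. The forecaster argued that the chlorine would make nitrogen a better partner to let go of silicon, and it thought that this would lower the barrier. The forecaster thought the plain silyl group small enough to reach oxygen freely. It concluded that the barrier would lie at a moderate height. The forecaster expected the two ends of the path to lie close in energy, and it inferred that the transition state would be central. Both silicon bonds should stretch by similar amounts from ordinary single-bond lengths, the forecaster's route to one length for each.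

Now the calculation. What follows is enthalpy at ωB97M-V/def2-TZVP on geometries from B3LYP-D3(BJ)/def2-SVP in the gas phase wherever nothing else is named, with each barrier counted from the minimum at the reactant end of the path.

How high is the climb? The computed path has a barrier of 10.1 kcal/mol in enthalpy above the minimum at the reactant end of the path at ωB97M-V/def2-TZVP//B3LYP-D3(BJ)/def2-SVP in the gas phase. The blind forecast of 23.0 kcal/mol for the barrier in enthalpy above the minimum at the reactant end of the path at ωB97M-V/def2-TZVP//B3LYP-D3(BJ)/def2-SVP in the gas phase was 12.9 kcal/mol too high.

The two ends of the step are separated by a reaction energy of 1.2 kcal/mol in enthalpy between the minima at the two ends of the path at ωB97M-V/def2-TZVP//B3LYP-D3(BJ)/def2-SVP in the gas phase.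

The saddle point itself carries a single imaginary frequency of 276i cm-1. On the oxygen side, the optimised structures have an Si3-O8 distance of 1.72 Å at the product end of the path and an Si3-O8 distance of 1.94 Å at the transition state. The forecast of 1.95 Å for Si3-O8 was 0.01 Å too long, which counts as a hit.

The nitrogen side shows an Si3-N5 distance of 1.79 Å at the reactant end of the path and an Si3-N5 distance of 2.04 Å at the transition state. The forecast of 2.05 Å for Si3-N5 was 0.01 Å too long, which counts as a hit.

What about the bonding at that point? The bond orders are of Wiberg's kind, in the IAO basis and the charges are IAO charges, at B3LYP-D3(BJ)/def2-SVP. The two silicon bonds stand at an Si3-O8 bond order of 0.45 at the transition state and an Si3-N5 bond order of 0.46. Within the ring of atoms around carbon, the calculation has an N5-C6 bond order of 1.48 and a C6-O8 bond order of 1.32.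

Charge comes next, atom by atom. Nitrogen appears as N5 with a charge of -0.44 e at the reactant end of the path and N5 with a charge of -0.34 e at the transition state. Oxygen appears as O8 with a charge of -0.47 e at the reactant end of the path and O8 with a charge of -0.51 e at the transition state. Silicon appears as Si3 with a charge of 0.75 e at the reactant end of the path and Si3 with a charge of 0.78 e at the transition state.

The motion over the saddle point can be split up too. Of the stretching of the two forming and breaking bonds in the imaginary mode, Si3-O8 makes up 56%. Of the stretching of the two forming and breaking bonds in the imaginary mode, Si3-N5 makes up 44%.

How far has the change gone? Si3-O8 has covered 58% of the way to its product bond order at the transition state. Si3-N5 has covered 46% of the way to its product bond order. Along the path the bonds change in one stage, and the saddle point has a synchronicity of 0.88 at the transition state. On average the two forming and breaking bonds stand at 52% of their change in bond order at the transition state. The blind forecast that the transition state would be central holds: the saddle point is central.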